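`[CH3:3][OH:6].COC[C:1](c1ccco1)=[O:8]`

The bonds to be made are H3-C1 and H6-O8, and the bonds to be broken are H3-C3 and O6-H6, in this reaction: `[CH3:3][OH:6].COC[C:1](c1ccco1)=[O:8]>>[CH2:3]=[O:6].COC[C@H:1](c1ccco1)[OH:8]`. As drawn, from left to right, this step is an uncatalysed transfer of two hydrogens from an alcohol to a carbonyl group.

Which molecule gives up the hydrogens? It is methanol, `[CH3:3][OH:6]`. Its carbon C3 bears three hydrogens and O6, and O6 bears one hydrogen, H6. H3 is one of the three hydrogens on C3, and the other two stay on that carbon.

What takes them up? The ketone `COC[C:1](=[O:8])c1ccco1`. Its carbonyl carbon C1 is double-bonded to O8 and bears two carbon groups, a furan ring and a methoxymethyl group. C1 bears no hydrogen as drawn. The furan ring has five ring atoms, four carbons and one oxygen. The ring is joined to the carbonyl carbon through the ring carbon next to that oxygen. The methoxymethyl group is a methylene carbon that carries a methoxy group.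

Which hydrogen ends up where? H3 passes from C3 to C1, and H6 passes from O6 to O8. The carbon-bound hydrogen stays bound to carbon, and the oxygen-bound hydrogen stays bound to oxygen. No bond between two heavier atoms forms or breaks.

What is new on the right-hand side? The products are formaldehyde, `[CH2:3]=[O:6]`, and the alcohol `COC[C@@H:1]([OH:8])c1ccco1`. The C3-O6 bond rises to a double bond, and C3 now bears two hydrogens. The C1-O8 bond drops to a single bond, and C1 now bears the former H3 and a hydroxyl group. C1 is a stereocentre, drawn as one configuration.

Geometries from B3LYP-D3(BJ)/def2-SVP; on them electronic energies in the gas phase, barriers from the separated molecules. This step's barrier is 28.1 kcal/mol at B3LYP/def2-SVP and 24.6 kcal/mol at B3LYP-D3(BJ)/def2-SVP: it moves by -3.5 kcal/mol. Of its class 123 steps are computed alike: for them that move has a median of -4.9 kcal/mol, and eight of ten lie between -6.3 kcal/mol and -3.9 kcal/mol: this step lies over the upper end of that span. Add the class's median to a barrier at B3LYP/def2-SVP: in eight of ten or more of these steps the sum lay within 1.4 kcal/mol of the barrier at B3LYP-D3(BJ)/def2-SVP; on a next step of the class allow for as much. For this step too the sum came within the allowance: 23.2 kcal/mol, 1.4 kcal/mol from its barrier at B3LYP-D3(BJ)/def2-SVP; the allowance is the longer of the span's two sides, so a step beyond the span's nearer end can still lie within the allowance; without the median added the miss is 3.5 kcal/mol; this step is one of the 123 steps counted. On the same geometries the more reliable ωB97M-V/def2-TZVP gives this step a barrier of 32.9 kcal/mol.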